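The ring of atoms in which the bonds change is, at the saddle point of `C[C:5](=[CH2:4])[C:3](C)=[O:8].C1C[CH:2]=[CH:1]O1>>C[C:5]1=[C:3](C)[O:8][C@H:1]2OCC[C@H:2]2[CH2:4]1`, a ring of six: O8, C3, C5, C4, C2 and C1. The step drawn here, read from left to right, is a hetero-Diels-Alder reaction of a heterodiene with an alkene. The heterodiene is `[CH2:4]=[C:5](C)[C:3](C)=[O:8]`, a methyl ketone whose carbonyl carbon C3 is bonded to C5, and C5 carries a methyl group and a double bond to the methylene end C4. The alkene is `[CH:2]1=[CH:1]OCC1`, a dihydrofuran: in its five-membered ring, C1 is bonded to the ring oxygen, C2 to a ring methylene group, and each of the two carries one hydrogen. Two bonds form: C4-C2 links the methylene end to the alkene, and O8-C1 links the carbonyl oxygen to the alkene carbon next to the ring oxygen. C3-O8, C4-C5 and C2-C1 each drop to a single bond, and C5-C3 rises to a double bond. The saddle point is endo. The product `C[C:5]1=[C:3](C)[O:8][C@H:1]2OCC[C@H:2]2[CH2:4]1` holds a new six-membered ring with one oxygen, sharing C1 and C2 with the five-membered ring; C1 now bears two oxygen atoms.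
Both barriers count from the separated molecules, at B3LYP-D3(BJ)/def2-SVP in the gas phase, with geometries and harmonic frequencies of that level; in this class two molecules meet at the saddle point. To the electronic barrier is added the change in zero-point energy, the energy that a molecule's vibrations keep even at absolute zero. A correction of +1.6 kcal/mol leads from this step's barrier of 13.5 kcal/mol in electronic energy to 15.1 kcal/mol with zero-point energy. In the 153 steps counted for this class the median correction is +1.7 kcal/mol, four in five from +1.4 kcal/mol to +2.0 kcal/mol; this step's correction lies inside that range. A margin of 0.3 kcal/mol around the electronic barrier plus 1.7 kcal/mol took in at least four in five of these steps: keep it for a further step. Checked on this step itself: 15.2 kcal/mol from the rule, 15.1 kcal/mol from the calculation, a distance of 0.1 kcal/mol, inside the margin. This step's electronic barrier is better taken from ωB97M-V/def2-TZVP, which on the same geometries gives 21.4 kcal/mol.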